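On the left of `O=[S@:1]1[CH2:3][C:7](c2ccoc2)=[CH:5][CH2:9][O:2]1>>O=[S:1]=[O:2].c1cc([C:7](=[CH2:3])[CH:5]=[CH2:9])co1`, S1 carries an exocyclic oxygen beside its two ring bonds, and a furan ring sits on C7, joined through a ring carbon that has no bond to the furan oxygen. As drawn, from left to right, this step is a retro-hetero-Diels-Alder loss of sulfur dioxide from a sultine to a diene. The sultine `O=[S@:1]1[CH2:3][C:7](c2ccoc2)=[CH:5][CH2:9][O:2]1` is a six-membered ring made up of S1, the methylene carbon C3, C7, the methine carbon C5, the methylene carbon C9 and O2, and in that ring O2 is bonded to S1. C7 and C5 share the one carbon-carbon double bond of that ring. C3 stands next to it on one side and is bonded to sulfur; C9 stands next to it on the other side and is bonded to oxygen. S1 is a stereocentre as drawn. Two bonds break, C3-S1 and C9-O2, and the ring opens into two molecules. C3-C7 rises to a double bond, C5-C9 rises to a double bond, and C7-C5 drops to a single bond, while O2-S1 rises to a double bond. The new molecules are sulfur dioxide `O=S=O` and the diene `[CH2:9]=[CH:5][C:7](=[CH2:3])c1ccoc1`, with C3 and C9 as the terminal carbons of its two new double bonds. One level throughout, B3LYP-D3(BJ)/def2-SVP, geometries and harmonic frequencies included; 298.15 K, an ideal gas at 1 atm; in this class one molecule passes through the saddle point; each barrier is taken from the reactant at its lowest located minimum. A Gibbs free energy of activation adds to the electronic barrier the changes in zero-point energy, thermal enthalpy and, times minus the temperature, entropy. In electronic energy the barrier is 20.3 kcal/mol, in free energy 18.5 kcal/mol: this step's correction comes to -1.8 kcal/mol. A lone molecule gives up neither its translation nor much of its rotation on the way up, so the entropy term stays small: -0.1 kcal/mol. 324 of this class's steps give a median correction of -1.9 kcal/mol; their middle four fifths span -2.3 kcal/mol to -1.2 kcal/mol; the step told here lies inside that range. On a further step of the class take 1.9 kcal/mol off the electronic barrier and keep a margin of 0.7 kcal/mol: that held in at least four of five counted steps. The rule's answer for this step is 18.4 kcal/mol, the calculated barrier 18.5 kcal/mol; they part by 0.1 kcal/mol: inside the margin.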